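One pair of molecules stands at the start: `C[CH:1]=[C:2]=O` and `FC(F)C[CH:6]=[O:8]`. Two paths lead away from this pair, and the same bonds change on both. On each, C1-C6 forms and C2-O8 forms, while C1-C2 drops to a single bond and C6-O8 drops to a single bond. The paths differ by name and by product: `C[CH:1]=[C:2]=O.FC(F)C[CH:6]=[O:8]>>C[C@@H:1]1[C:2](=O)[O:8][C@H:6]1CC(F)F` is the trans lactone path, and `C[CH:1]=[C:2]=O.FC(F)C[CH:6]=[O:8]>>C[C@@H:1]1[C:2](=O)[O:8][C@@H:6]1CC(F)F` is the cis lactone path. Each product is a lactone with a four-membered ring. The methyl group stands on C1 and the difluoroethyl chain on C6, and the two products differ in the arrangement at C6 alone.

A sceptic asks for definitions before figures. By bond order is meant the Wiberg bond order in the IAO basis, at B3LYP-D3(BJ)/def2-SVP. Three things then have to be known. What do the two new bonds look like at each transition state? How high is each barrier? Can the two barriers be told apart at all?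

Take the trans lactone path. Its transition state shows 2.31 Å for C1-C6 and 1.80 Å for C2-O8 at the transition state of the trans lactone path. How far have these two bonds changed? C1-C6 has made 33% of its change in bond order, and C2-O8 has made 41% of its change in bond order.

The same two questions go to the cis lactone path. Its transition state shows 2.25 Å for C1-C6 and 1.87 Å for C2-O8 at the transition state of the cis lactone path. And the change in bond order? C1-C6 has made 32% of its change in bond order, and C2-O8 has made 35% of its change in bond order. Where do the two transition states stand on their paths? The transition state is early in both paths.

Now the energies. What follows is electronic energy at ωB97M-V/def2-TZVP on geometries from B3LYP-D3(BJ)/def2-SVP in the gas phase wherever nothing else is named, with each barrier counted from the separated molecules. The two barriers stand side by side in the calculation: the barrier in electronic energy above the separated molecules at ωB97M-V/def2-TZVP//B3LYP-D3(BJ)/def2-SVP in the gas phase on the cis lactone path, 23.0 kcal/mol, and that on the trans lactone path, 22.2 kcal/mol, are about the same. How wide is the gap between them? The barrier in electronic energy above the separated molecules at ωB97M-V/def2-TZVP//B3LYP-D3(BJ)/def2-SVP in the gas phase of the trans lactone path and that of the cis lactone path lie 0.8 kcal/mol apart, which counts as about the same. What verdict can be given on these figures? The trans lactone path and the cis lactone path lie too close to name a winner. And the products, measured against the starting molecules? The reaction energy in electronic energy between the separate, relaxed molecules of the two sides at ωB97M-V/def2-TZVP//B3LYP-D3(BJ)/def2-SVP in the gas phase on the cis lactone path, -35.6 kcal/mol, and that on the trans lactone path, -36.2 kcal/mol, are about the same.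

That leaves the structures of the two transition states, one question at a time. How does C1-C6 compare across the paths? C1-C6 at the transition state of the cis lactone path, 2.25 Å, is shorter than that bond at the transition state of the trans lactone path, 2.31 Å. And C2-O8? C2-O8 at the transition state of the trans lactone path, 1.80 Å, is shorter than that bond at the transition state of the cis lactone path, 1.87 Å. Lengths are one measure, and the sceptic asks for the other as well. What of the bond order of C1-C6? The share of its change in bond order that C1-C6 has made at the transition state of the cis lactone path, 32%, and that at the transition state of the trans lactone path, 33%, are about the same. What of the bond order of C2-O8? The share of its change in bond order that C2-O8 has made at the transition state of the trans lactone path, 41%, is larger than that at the transition state of the cis lactone path, 35%. How do the two new bonds stand against each other within the cis lactone path? At the transition state of the cis lactone path, C2-O8 and C1-C6 are about equally far along.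

One question remains: what does the functional behind the geometries give for the two barriers? The barrier in electronic energy above the separated molecules at B3LYP-D3(BJ)/def2-SVP in the gas phase on the cis lactone path, 18.9 kcal/mol, is higher than that on the trans lactone path, 17.2 kcal/mol.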